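`C/[CH:9]=[C:8](O)\[C:3](C)=[C:6](/N)O`

One bond has to be made, C6-C9, and none is broken outright: C6-C3 and C8-C9 each give up a double bond along the carbon chain in `C/[CH:9]=[C:8](O)\[C:3](C)=[C:6](/N)O>>C[C@H:9]1[C:8](O)=[C:3](C)[C@@:6]1(N)O`. The bonds that change in this step: a carbon-carbon bond forms, a carbon-carbon single bond becomes a double bond and two carbon-carbon double bonds become single bonds; the members of its class, steps that start from one molecule, drawn from a public data set and recomputed here, share this pattern. The class takes in which changing bonds share an atom and leaves out all else in a structure; in size the members go up to 10 non-hydrogen atoms.

The reactant is an open-chain diene: C8-C9 and C6-C3 are its two double bonds, and C8-C3 is the single bond that links them. C9, at one end of the diene, bears a methyl group and one hydrogen. C8 bears a hydroxyl group, and C3 bears a methyl group. C6, at the other end, bears an amino group and a hydroxyl group. The two ends, C6 and C9, are the atoms that meet, and C6-C9 forms between them. C6-C3 drops to a single bond, C8-C9 drops to a single bond, and C8-C3 rises to a double bond. At the saddle point the reacting atoms form a ring of four atoms. The product is a cyclobutene, a ring of four carbons that is new in this step. C6 and C9 are now saturated ring carbons and stereocentres as drawn: C6 holds the amino and hydroxyl groups, C9 the methyl group and the hydrogen.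

The geometries come from B3LYP-D3(BJ)/def2-SVP; the barriers, electronic energies in the gas phase, count from the minimum at the reactant end of the path. The barrier of this step: 39.8 kcal/mol at B3LYP-D3(BJ)/def2-SVP; 42.0 kcal/mol at ωB97M-V/def2-TZVP; the move, +2.2 kcal/mol. For that change the class's median is +1.2 kcal/mol over 388 steps computed alike; eight of ten lie between -0.1 kcal/mol and +2.5 kcal/mol; this step lies inside that span. The class moves by +1.2 kcal/mol in the median, by less than its allowance; on a single step the median may help or not; what carries over to a next step computed alike is the barrier at B3LYP-D3(BJ)/def2-SVP plus the class's median, with an allowance of 1.3 kcal/mol, as an estimate of the barrier at ωB97M-V/def2-TZVP: in the class itself that held for eight of ten or more of the steps. If nothing is added, this step's barrier at B3LYP-D3(BJ)/def2-SVP is 2.2 kcal/mol off the one at ωB97M-V/def2-TZVP; the class's median added gives a sum of 41.0 kcal/mol, 1.0 kcal/mol away: within the allowance. The 388 steps counted include this step.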